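Start with what sits on the reacting atoms in `[CH:7]#[N+:8][NH-:9].c1cncc([C:1]#[CH:3])c1>>c1cncc(-[c:1]2[nH:9][n:8][cH:7][cH:3]2)c1`. The step drawn here, read from left to right, is a 1,3-dipolar cycloaddition of a nitrile imine to an alkyne. The nitrile imine `[CH:7]#[N+:8][NH-:9]` is the bare parent: C7 bears one hydrogen, N9 bears one hydrogen, and neither end carries any other group. Between them stands N8, which has the formal positive charge, while the formal negative charge sits on N9. As drawn, C7 is tied to N8 by a triple bond, and N8 to N9 by a single bond.

The alkyne `c1cncc([C:1]#[CH:3])c1` is a terminal one. C3 bears a hydrogen and nothing else. C1 bears the pyridine ring, joined through the ring carbon once removed from the ring nitrogen, and that nitrogen stands apart from the reacting atoms. So the one substituent in this pair of molecules sits on C1, and the two alkyne carbons are different: one bears the ring, the other a hydrogen.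

Two new bonds are needed. C7-C3 forms, joining the carbon end of the nitrile imine to the terminal alkyne carbon. N9-C1 forms, joining the nitrogen end to the carbon that bears the pyridine ring. At the saddle point the reacting atoms make a ring of five atoms. C7-N8 and C3-C1, both triple bonds as drawn in the reactants, are ring bonds in the product.

The product `c1cncc(-[c:1]2[nH:9][n:8][cH:7][cH:3]2)c1` is a pyrazole, a new five-membered ring, with the pyridine ring on C1, right next to N9. N9, C7 and C3 each still bear a hydrogen, N8 bears none, and the formal charges are gone.

On geometries from B3LYP-D3(BJ)/def2-SVP throughout: electronic energies in the gas phase, with barriers from the separated molecules. -1.2 kcal/mol: by so much this step's barrier moves from M06-2X/def2-TZVP, 9.5 kcal/mol, to ωB97M-V/def2-TZVP, 8.3 kcal/mol. The class's own record, 103 steps computed alike: a median move of -1.5 kcal/mol, eight of ten from -2.1 kcal/mol to -1.1 kcal/mol: this step lies inside that span. A next step of this class computed alike: its barrier at M06-2X/def2-TZVP plus the class's median, give or take 0.6 kcal/mol, is what to expect at ωB97M-V/def2-TZVP: it held in eight of ten or more of these steps. This step's own sum, 8.0 kcal/mol, misses its barrier at ωB97M-V/def2-TZVP by 0.3 kcal/mol: within the allowance.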